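The forecaster could see the two reactants, `C[N:9]=[CH2:8]` and `C[O:2][CH2:3]C`, the single product `C[N:9]([CH2:8][O:2]C)[CH2:3]C`, and the list of bonds that change. It could see no energy, no distance and no bond order from any calculation. The drawn structures say this: C3-N9 forms, O2-C8 forms, and C3-O2 breaks. In the reactants C8 and N9 share a double bond, and O2 sits between a methyl group and C3. In the product N9 carries three carbon substituents, and C8 is a methylene group between N9 and O2. The four reacting atoms, C3, O2, C8 and N9, close a ring of four at the saddle point.

The forecaster reasoned that all three changes would take place in one four-membered arrangement. It reasoned that nitrogen would have to reach the saturated carbon from roughly the side on which oxygen departs, so that the linear arrangement of an ordinary substitution would be unavailable. The forecaster thought the unsubstituted imine carbon would make the approach of oxygen easy, and it thought the methyl group on nitrogen would add somewhat to the reactivity of that atom. It reasoned that the alkyl group on the ether carbon would help to carry the positive charge expected there. The forecaster judged that none of these aids would remove the penalty of the four-centre arrangement, so that the barrier should be costly. The forecaster argued that bond making and bond breaking would be balanced, so the transition state should be central. It expected the forming bond from carbon to nitrogen to be somewhat longer there than the breaking bond from carbon to oxygen.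

The geometry comes before the energies. The calculation places C3-N9 at 2.39 Å and O2-C8 at 1.59 Å and C3-O2 at 2.03 Å at the transition state. For the electronic picture, charges are IAO charges and bond orders are Wiberg bond orders in the IAO basis, at B3LYP-D3(BJ)/def2-SVP on the data set's geometries. At the saddle point the calculation gives a bond order of 0.38 for C3-N9 at the transition state, a bond order of 0.68 for O2-C8 and a bond order of 0.40 for C3-O2. The bond between the imine atoms shows a bond order of 1.30 for C8-N9. On the share of its change that each bond has made: C3-N9 has made 38% of its change in bond order, and O2-C8 has made 72% of its change in bond order. For the breaking bond, C3-O2 has made 59% of its change in bond order. Averaged, the three forming and breaking bonds have made 56% of their change in bond order on average. On the two bonds at the ether carbon: C3-O2 is further along than C3-N9 at the transition state.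

The question of height needs a convention: the level is B3LYP-D3/TZVP in the gas phase and the energies are given in electronic energy, unless something else is named; a barrier is counted from the separate reactants, each as the data set optimised it on its own. Bond orders and charges are ours, at B3LYP-D3(BJ)/def2-SVP on the geometries of the RGD1 data set; the energies are that set's own, at B3LYP-D3/TZVP; the set assigned the saddle point to this reaction with a trained classifier, and it reports no path followed from it at a DFT level. For the forward step the calculation gives a 70.3 kcal/mol barrier in electronic energy at B3LYP-D3/TZVP in the gas phase (above the separate reactants, each as the data set optimised it on its own). Between the two sides it gives a reaction energy in electronic energy at B3LYP-D3/TZVP in the gas phase (between the molecules of the two sides, each as the data set optimised it on its own) that comes to -15.6 kcal/mol. For the way back it gives a reverse barrier of 85.8 kcal/mol in electronic energy at B3LYP-D3/TZVP in the gas phase (above the product as the data set optimised it on its own).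

The verdicts are taken item by item. On the barrier: the blind forecast of 48.0 kcal/mol for the barrier in electronic energy at B3LYP-D3/TZVP in the gas phase (above the separate reactants, each as the data set optimised it on its own) lies 22.3 kcal/mol under the calculated value. On the character of the transition state: the blind forecast that the transition state would be central holds: the transition state is central. On the forming bond at the ether carbon: the blind forecast of 2.15 Å for C3-N9 at the transition state is 0.24 Å shorter than the calculated value. On the breaking bond: the forecast of 2.05 Å for C3-O2 is 0.02 Å longer than the calculated value and counts as a hit.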